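Notes to self on this rearrangement, starting from what is drawn. The reactant is `C[C@@:2](C1OCCO1)([CH2:5][CH:1]=[CH2:7])[CH:8]=[CH2:6]`. C2 is a carbon with four carbon neighbours: a methyl group, the acetal carbon of a five-membered dioxolane ring, the methylene C5 and the vinyl carbon C8. C5 is the inner end of an allyl group whose remaining atoms are C1 and the terminal methylene C7. C8 carries the other terminal methylene, C6. Nothing but hydrogen sits on C6 and C7.

The product is `C/[C:2](C1OCCO1)=[CH:8]\[CH2:6][CH2:7][CH:1]=[CH2:5]`. Reading one drawing against the other: C7-C6 forms, C5-C2 breaks. C1-C5 rises to a double bond and C2-C8 rises to a double bond. C7-C1 drops to a single bond and C8-C6 drops to a single bond. The methyl group and the dioxolane ring stay on C2, which ends up as an alkene carbon. At the transition state the reacting atoms form a ring of six atoms, and its shape is a chair.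

Now the guesses from structures alone. The forecaster reasoned that the product should be the more stable side, since a terminal alkene would be traded for a trisubstituted one and the fully substituted carbon would be relieved. It reasoned that the four carbon groups on C2 should weaken the breaking bond already in the reactant, so its stretching should start the sequence and the new bond should come second. The forecaster concluded that these two points should put the transition state early. The forecaster pictured the whole event as a single stage. For the height, the forecaster thought that a saturated alkyl group and an acetal group on C2 would bring the barrier only somewhat below that of the unsubstituted parent diene.

Conventions for everything below: what follows is electronic energy at B3LYP-D3(BJ)/def2-SVP in the gas phase wherever nothing else is named, with each barrier counted from the minimum at the reactant end of the path; also, charges are IAO charges and bond orders are Wiberg bond orders in the IAO basis.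

Walking the path from the reactant end, the two things to watch are the gap between the methylene ends C7 and C6 and the bond from C5 to C2. Near the start of the stretch, at 2% of the stretch of the path in which the bonds change the electronic energy at B3LYP-D3(BJ)/def2-SVP in the gas phase is 10.7 kcal/mol above the minimum at the reactant end of the path, with C7-C6 at 2.63 Å (bond order 0.05), C5-C2 at 1.62 Å (0.90).

Next question: where is the top, and how high is it? The transition state comes at 51% of the stretch of the path in which the bonds change. On its position, the blind forecast that the transition state would be early does not hold: judged by how far the bond changes have come, the transition state is central. The climb to it comes out as a barrier of 31.0 kcal/mol in electronic energy above the minimum at the reactant end of the path at B3LYP-D3(BJ)/def2-SVP in the gas phase. A single point on the same geometry yields a barrier of 37.9 kcal/mol in electronic energy above the minimum at the reactant end of the path at ωB97M-V/def2-TZVP//B3LYP-D3(BJ)/def2-SVP in the gas phase. For the height itself, the blind forecast of 31.0 kcal/mol for the barrier in electronic energy above the minimum at the reactant end of the path at B3LYP-D3(BJ)/def2-SVP in the gas phase was exactly right, which counts as a hit.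

Do the two sigma bonds change one after the other? C5-C2 is half changed at 48% of the stretch of the path in which the bonds change, and C7-C6 is half changed at 55% of that stretch. As to the sequence, the blind forecast that C5-C2 would change before C7-C6 along the path has the numbers leaning in its favour: they put C5-C2 ahead, though not by enough on every measure for a firm call. The forecast that the path would run in one stage holds: the path runs in one stage.

Last stop is the product end, same two distances to look at: at 96% of the stretch of the path in which the bonds change the electronic energy at B3LYP-D3(BJ)/def2-SVP in the gas phase is 11.8 kcal/mol above the minimum at the reactant end of the path, with C7-C6 at 1.62 Å (bond order 0.92), C5-C2 at 2.52 Å (0.06).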